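Here is the step on the board, and we read it slowly: `O=C1CC[N+:9](=[CH2:3])[N-:5]1.FC(F)(F)[N:6]=[CH2:7]>>O=C1CC[N:9]2[CH2:3][CH2:7][N:6](C(F)(F)F)[N:5]12`. In the left molecule, N9 carries the methylene carbon C3 and sits in a ring next to N5, and N5 is bonded to the carbonyl carbon of that ring. N9 bears the formal positive charge and N5 the formal negative one. In the right molecule, the trifluoromethyl group sits on N6, and C7 is a plain methylene end. Reading across to the product, we see that C3-C7 forms and N5-N6 forms. C3-N9 drops to a single bond, and C7-N6 drops to a single bond.

As drawn, from left to right, this step is a 1,3-dipolar cycloaddition of an azomethine imine to an imine. This way round is computed here as a rival to the other one; whether partners of these two kinds take it in an experiment is not said here.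

We take the exo saddle point of this step and ask what "the barrier" means for it. How high is it? High above what, given that the two molecules can stand apart or sit in a complex? What becomes of the number when we keep the structures and change the method, and what when we change the medium?

We need a convention before any number: energies are given in electronic energy at ωB97M-V/def2-TZVP//B3LYP-D3(BJ)/def2-SVP in the gas phase, unless something else is named, and a barrier is counted from the separated molecules. The saddle point stands at a barrier of 10.3 kcal/mol in electronic energy above the separated molecules at ωB97M-V/def2-TZVP//B3LYP-D3(BJ)/def2-SVP in the gas phase.

The two molecules also form a complex on the way in, and that is a second starting point. The same saddle point has a barrier of 20.5 kcal/mol in electronic energy above the complex of the two partners at ωB97M-V/def2-TZVP//B3LYP-D3(BJ)/def2-SVP in the gas phase.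

The distance between these two zeros can also be read at the method that produced the geometries. Counted from the complex of the two partners the barrier in electronic energy at B3LYP-D3(BJ)/def2-SVP in the gas phase is 13.0 kcal/mol higher than counted from the separated molecules. One caution: in a basis of this size each partner borrows the other's basis functions once the two are close, which lowers the complex and the transition state by a few kcal/mol against the separated molecules (basis-set superposition).

Now we leave the structures alone and change the method. With the saddle point and the minima on both sides kept as optimised at B3LYP-D3(BJ)/def2-SVP, the barrier in electronic energy above the separated molecules in the gas phase comes to 4.9 kcal/mol at B3LYP-D3(BJ)/def2-SVP, 4.4 kcal/mol at B3LYP-D3(BJ)/6-31G(d), 10.5 kcal/mol at B3LYP-D3(BJ)/def2-TZVP, 8.1 kcal/mol at M06-2X/6-311+G(d,p) and 10.3 kcal/mol at ωB97M-V/def2-TZVP.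

Next we take each method against the one that produced the geometries. In electronic energy in the gas phase, the change from B3LYP-D3(BJ)/def2-SVP to B3LYP-D3(BJ)/6-31G(d)//B3LYP-D3(BJ)/def2-SVP moves the barrier, counted from the separated molecules, by 0.5 kcal/mol, which counts as about the same. In electronic energy in the gas phase, the change from B3LYP-D3(BJ)/def2-SVP to B3LYP-D3(BJ)/def2-TZVP//B3LYP-D3(BJ)/def2-SVP raises the barrier, counted from the separated molecules, by 5.6 kcal/mol, and in electronic energy in the gas phase, the change from B3LYP-D3(BJ)/def2-SVP to M06-2X/6-311+G(d,p)//B3LYP-D3(BJ)/def2-SVP raises the barrier, counted from the separated molecules, by 3.2 kcal/mol.

Last comes the medium, with two continuum models for each of two solvents. Going from the gas phase to a conductor-like polarizable continuum model of acetonitrile at B3LYP-D3(BJ)/def2-SVP, in electronic energy, raises the barrier, counted from the separated molecules, by 1.7 kcal/mol, and going from the gas phase to the SMD (solvation model based on density) continuum model of acetonitrile at B3LYP-D3(BJ)/def2-SVP, in electronic energy, moves the barrier, counted from the separated molecules, by 0.6 kcal/mol, which counts as about the same.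

The second solvent gets the same pair of models. Going from the gas phase to a conductor-like polarizable continuum model of toluene at B3LYP-D3(BJ)/def2-SVP, in electronic energy, moves the barrier, counted from the separated molecules, by 1.0 kcal/mol, which counts as about the same, and going from the gas phase to the SMD (solvation model based on density) continuum model of toluene at B3LYP-D3(BJ)/def2-SVP, in electronic energy, moves the barrier, counted from the separated molecules, by 0.6 kcal/mol, which counts as about the same.

Where does the step lead? The calculation finds a reaction energy of -9.8 kcal/mol in electronic energy between the minima at the two ends of the path at ωB97M-V/def2-TZVP//B3LYP-D3(BJ)/def2-SVP in the gas phase. The step shows a reaction energy of -5.8 kcal/mol in electronic energy between the minima at the two ends of the path at B3LYP-D3(BJ)/def2-SVP in the gas phase.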